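Let us put the starting material on the board, `C=[C:4]([N:1](C)C)[CH:5](O)[C:7]#N`, and read it slowly. C4 is an alkene carbon: it carries a terminal methylene group by a double bond, the dimethylamino nitrogen N1, and the neighbouring carbon C5. C5 is a saturated carbon with one hydrogen, a hydroxyl group and the cyano carbon C7. So N1 and C7 sit on adjacent carbons, and N1, C4, C5 and C7 make a chain of four atoms whose two ends are unbonded.

Now the products, `C=[C:4]=[CH:5]O` and `C[N:1](C)[C:7]#N`. In the second one the cyano carbon is attached to the nitrogen, so N1-C7 forms. The cyano group has left its carbon, so C5-C7 breaks. The nitrogen has left the alkene carbon, so N1-C4 breaks. What remains of the carbon skeleton is an allene bearing the hydroxyl group, and C5-C4 rises to a double bond. With the chain closed by the new bond, the reacting atoms form a ring of four atoms at the transition state.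

That leaves us with questions. Where along the path does the transition state lie? Do the new bond and the two breaking bonds change side by side, or does one of them wait? And how high is the climb?

Two conventions go on the board so that we read every number the same way. For bond orders, charges are IAO charges and bond orders are Wiberg bond orders in the IAO basis. For energies, the level is B3LYP-D3(BJ)/def2-SVP in the gas phase and the energies are given in electronic energy, unless something else is named; a barrier is counted from the minimum at the reactant end of the path.

We walk from the reactant end. The thing to watch is the distance between the nitrogen and the cyano carbon, set beside the two bonds that have to go. In the calculation, 26% into the stretch of the path in which the bonds change, the electronic energy at B3LYP-D3(BJ)/def2-SVP in the gas phase stands at 41.7 kcal/mol above the minimum at the reactant end of the path; N1-C7 is 1.87 Å long (bond order 0.30), C5-C7 is 1.49 Å long (0.97), N1-C4 is 1.49 Å long (0.96).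

What do we look at next? The same three bonds again, this time at the top of the profile, where each of them can be checked against its length and its bond order. On the location, the transition state comes at 67% of the stretch of the path in which the bonds change. At that place, 67% into the stretch of the path in which the bonds change, the electronic energy at B3LYP-D3(BJ)/def2-SVP in the gas phase stands at 81.9 kcal/mol above the minimum at the reactant end of the path; N1-C7 is 1.47 Å long (bond order 0.89), C5-C7 is 1.68 Å long (0.67), N1-C4 is 2.15 Å long (0.35).

Now the question of sequence, taken over the whole path and not from one point alone. For the pair that shares the cyano carbon, along the path C5-C7 lags behind N1-C7. For the two bonds that break, along the path C5-C7 lags behind N1-C4.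

Is there any resting place on the way, or is it one continuous event? According to the computed profile, the path has a single stage.

That brings us to the height of the climb. The top of the path we have just walked corresponds to an 81.9 kcal/mol barrier in electronic energy above the minimum at the reactant end of the path at B3LYP-D3(BJ)/def2-SVP in the gas phase. On the same geometries, a second functional with a triple-zeta basis yields an 88.0 kcal/mol barrier in electronic energy above the minimum at the reactant end of the path at ωB97M-V/def2-TZVP//B3LYP-D3(BJ)/def2-SVP in the gas phase.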